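`C[C:6]#[N+:5][S-:4].CC[C:9](C1CC1)=[O:1]>>CC[C@@:9]1(C2CC2)[S:4][N:5]=[C:6](C)[O:1]1`

`[CH:6]#[N+:5][S-:4].CC[C:9](C1CC1)=[O:1]>>CC[C@:9]1(C2CC2)[S:4][N:5]=[CH:6][O:1]1`

Each of the two reactions drawn here, read from left to right, is a 1,3-dipolar cycloaddition of a nitrile sulfide to a carbonyl group.

The single change between the two structures stands on C6 of the nitrile sulfide: the methyl member bears a methyl group on that carbon, and the hydrogen member bears a hydrogen atom. C6 is itself a reacting atom, one that gains a bond, and the changed group sits directly on it. In each nitrile sulfide, C6 is triply bonded to N5, which carries the positive formal charge, and N5 is joined to S4, which carries the negative one. The partner is the same ketone in both members: its carbonyl carbon C9 bears an ethyl group and a cyclopropyl ring, and O1 is its carbonyl oxygen. Two bonds form, C6-O1 and S4-C9, and no bond breaks outright. O1-C9 drops to a single bond, and C6-N5, triple in the nitrile sulfide, is a double bond in the product. Each product is a five-membered ring holding one oxygen, one nitrogen, one sulfur and two carbon atoms. In that ring, C9 is a saturated carbon that keeps its ethyl group and cyclopropyl ring, and C6 keeps the group it started with.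

The energies at both levels rest on the geometries optimised at B3LYP-D3(BJ)/def2-SVP; the numbers compared are electronic energies in the gas phase; at 1.0 kcal/mol or less a gap counts as too close to call; for either member a barrier is the height above the separated molecules. The methyl member's barrier stands at 10.3 kcal/mol and the hydrogen member's at 11.7 kcal/mol at M06-2X/def2-TZVP, a gap of 1.4 kcal/mol with the methyl member as the lower. The barriers at ωB97M-V/def2-TZVP are 7.8 kcal/mol for the methyl member and 9.9 kcal/mol for the hydrogen member: the two lie 2.1 kcal/mol apart, and the methyl member has the lower barrier. From M06-2X/def2-TZVP to ωB97M-V/def2-TZVP the methyl member's barrier moves by -2.5 kcal/mol and the hydrogen member's by -1.8 kcal/mol; with its sign, as the hydrogen member's barrier less the methyl member's, the gap reads +1.4 kcal/mol and then +2.1 kcal/mol: a move of 0.7 kcal/mol. Across 31 counted pairs of 31 reactions in this class, the sizes of the moves have these medians: 1.9 kcal/mol for a barrier, 0.4 kcal/mol for a gap; for eight of ten gaps the move is 0.6 kcal/mol or less; counted over the 25 pairs whose gap is called at M06-2X/def2-TZVP: the same order at ωB97M-V/def2-TZVP in 25, the other order in none, too close to call in none; the count holds this pair too. If a further pair of this class is in question, what the gap is at M06-2X/def2-TZVP serves as the estimate at ωB97M-V/def2-TZVP, and 0.6 kcal/mol is what eight of ten keep within; against a gap's 0.4 kcal/mol, a barrier's own median move is 1.9 kcal/mol: twice as much or more; none of these numbers says how accurate either level is. This pair's gap moves by 0.7 kcal/mol, beyond the 0.6 kcal/mol that eight of ten keep; the order of the two holds, with the methyl member the lower at M06-2X/def2-TZVP as at ωB97M-V/def2-TZVP.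

How often such an estimate holds was counted on some computed cases of the class; for further cases it may hold less often.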